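The problem as it is set: take the step `C[C:5](=O)[C@H:1](N)[NH:2][NH2:8]>>[H]/[N:2]=[CH:1]\N.C[C:5](=O)[NH2:8]`. How high is the barrier, and how long are C5-N8, C1-C5 and N2-N8 at the transition state? The convention for the answer is this: barriers are counted from the reactant as the data set optimised it on its own; unless something else is named they are given in electronic energy, in the gas phase, at B3LYP-D3/TZVP. The energies are the RGD1 data set's own, at B3LYP-D3/TZVP; the set assigned the saddle point to this reaction with a trained classifier and reports no path followed from it at a DFT level; bond orders and charges are ours, at B3LYP-D3(BJ)/def2-SVP on the data set's geometries.

What has to be known before any number is asked for? Which atoms are involved. In the reactant `C[C:5](=O)[C@H:1](N)[NH:2][NH2:8]` the carbon C1 carries the acetyl carbon C5, an amino group and the nitrogen N2, and N2 carries the terminal nitrogen N8. In the products, C5 sits in `C[C:5](=O)[NH2:8]` and C1 and N2 sit in `[H]/[N:2]=[CH:1]\N`. Set side by side, the drawings demand this: C5-N8 forms, C1-C5 breaks, N2-N8 breaks, and C1-N2 rises to a double bond. The four reacting atoms C1, N2, N8 and C5 make up a ring of four at the saddle point.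

What would one guess from the drawings alone? The forecaster reasoned that a four-membered arrangement of reacting atoms should cost a good deal of energy. It reasoned that the amino group on C1 would support the developing double bond. The forecaster thought that the carbonyl group would let N8 begin to bond to C5 while the carbon-carbon bond was still partly there. The forecaster judged the nitrogen-nitrogen bond to be weak, and it expected both products to be well stabilised. A large release of energy should then, the forecaster argued, pull the barrier down from what such a four-centre shift would otherwise need. For the geometry it expected a carbon-carbon bond stretched a long way but still present, and a nitrogen-nitrogen bond lengthened by a smaller amount.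

How high is the climb? The calculation gives a 55.1 kcal/mol barrier in electronic energy at B3LYP-D3/TZVP in the gas phase (above the reactant as the data set optimised it on its own). On the height: the blind forecast of 40.0 kcal/mol for the barrier in electronic energy at B3LYP-D3/TZVP in the gas phase (above the reactant as the data set optimised it on its own) came out 15.1 kcal/mol too low.

What does the step release? The calculation gives a reaction energy of -31.5 kcal/mol in electronic energy at B3LYP-D3/TZVP in the gas phase (between the molecules of the two sides, each as the data set optimised it on its own). For the way back it gives a reverse barrier of 86.6 kcal/mol in electronic energy at B3LYP-D3/TZVP in the gas phase (above the separate products, each as the data set optimised it on its own).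

Where do the atoms of the ring stand at the saddle point? The calculated geometry has 1.60 Å for C5-N8 and 1.80 Å for C1-C5 and 1.90 Å for N2-N8 at the transition state. On the carbon-carbon distance: the forecast of 2.05 Å for C1-C5 came out 0.25 Å too long. On the nitrogen-nitrogen distance: the forecast of 1.85 Å for N2-N8 came out 0.05 Å too short, which counts as a hit.

Lengths alone do not say how much bonding is left, and that needs a definition: the bond orders are of Wiberg's kind, in the IAO basis and the charges are IAO charges, at B3LYP-D3(BJ)/def2-SVP on the data set's geometries. By this count the saddle point shows C5-N8 with a bond order of 0.78 at the transition state, C1-C5 with a bond order of 0.59 and N2-N8 with a bond order of 0.55. The fourth side of the ring appears as C1-N2 with a bond order of 1.20. On how far the acyl carbon has changed partners: C5-N8 has made 64% of its change in bond order, and C1-C5 has made 37% of its change in bond order. For the hydrazine bond, N2-N8 has made 46% of its change in bond order. On where the saddle point lies between the two sides: on average the three forming and breaking bonds stand at 49% of their change in bond order, and the saddle point is central.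

Answer: a barrier of 55.1 kcal/mol in electronic energy at B3LYP-D3/TZVP in the gas phase (above the reactant as the data set optimised it on its own); C5-N8 at 1.60 Å and C1-C5 at 1.80 Å and N2-N8 at 1.90 Å at the transition state.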